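Let us put the reactant `[H]/N=[C:7]1\[N:6]=[CH:5][CH2:8]1` on the board and read what is drawn. It is a four-membered ring made of C7, N6, C5 and C8. C7 carries an exocyclic imine nitrogen and is bonded in the ring to N6 and to the methylene carbon C8. C5 is double-bonded to N6 and single-bonded to C8. The product `N=[C:7]=[N:6][CH:5]=[CH2:8]` is an open chain with a vinyl group on N6 and two cumulated double bonds at C7.

Which bonds change between the two drawings? C8-C7 breaks. C5-C8 rises to a double bond. C5-N6 drops to a single bond. N6-C7 rises to a double bond. The four reacting atoms are the ring atoms themselves.

What would one expect from the structures alone? The forecaster reasoned that this is a four-electron electrocyclic opening like that of cyclobutene. It reasoned that squeezing two unsaturated carbons into a small ring should give a strong push toward opening. The forecaster thought that the conjugated open-chain product should be stable enough to make the step clearly exothermic. It reasoned further that the ring nitrogen should weaken the sigma framework and polarise the breaking bond. The barrier was therefore expected to lie below that of an unactivated carbocyclic cyclobutene, and the breaking bond was expected to be moderately stretched at the saddle point.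

The RGD1 data set gives the saddle point and the energies: electronic energies at B3LYP-D3/TZVP in the gas phase, each side as the set optimised it. Ours, on the set's geometries, are the bond orders (Wiberg, IAO basis) and the IAO charges, at B3LYP-D3(BJ)/def2-SVP. The set assigned the saddle point to this reaction with a trained classifier, and it reports no path followed from it at a DFT level. In the set the step runs the other way round, from the side told here as the product; the barrier at the set's level is counted from the set's own energies of the saddle point and of the side told here as the reactant.

How long is the breaking bond at the saddle point? The optimised structure has C8-C7 at 2.03 Å at the transition state. On that distance, the forecast of 2.10 Å for C8-C7 came out 0.07 Å too long, which counts as a hit. How much bonding is left there? We find a bond order of 0.47 for C8-C7, and C8-C7 has made 55% of its change in bond order. Around the ring the other three bonds show a bond order of 1.37 for C5-C8, a bond order of 1.44 for C5-N6 and a bond order of 1.37 for N6-C7. As for where this picture stands between the two sides, the saddle point is central.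

Now, how high is the climb? The calculation gives a barrier of 28.6 kcal/mol above the reactant. The blind forecast of 27.0 kcal/mol for the barrier came out 1.6 kcal/mol too low, which counts as a hit. Comparing the two sides, we have a -17.1 kcal/mol reaction energy. For the ring closure, the back reaction, that leaves a reverse barrier above the product that comes to 45.7 kcal/mol.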